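We begin with what stays put: every bond in the starting drawing is still there at the end, and the atoms are joined alike on both sides of the step. On the board we have compound P, `Cc1cc(C)cc(Nc2ncc([C:2]([NH:4][c:1]3c(C)cccc3Cl)=[O:5])s2)c1`, and compound Q, `CCn1c[c:10]([NH:11][C:9](=[O:7])[c:8]2ccc(Cl)cc2Cl)c(C(=O)Nc2ccccc2)n1`. OrbMol v2 (a neural network potential) produced both energies and geometries. At the moving part the two drawings share a pattern: a carbonyl carbon bonded to an oxygen and to a ring carbon, and an amide nitrogen bonded to a hydrogen and to a ring carbon. In each the step is a turn about the carbon-nitrogen bond in an N-aryl amide. The rings on that pattern differ. In compound P, C2 holds a thiazole ring, and N4 holds a benzene ring with a chlorine on one carbon beside C1 and a methyl group on the other. In compound Q, C9 holds a benzene ring with a chlorine beside C8 and a chlorine opposite C8, while N11 holds a pyrazole ring whose carbon beside C10 carries a phenyl amide group. These molecules differ in more than the groups beside the axis. Out at the far end, the thiazole ring of compound P carries an amino link to a benzene ring with two methyl groups, and the pyrazole ring of compound Q carries an ethyl group on a ring nitrogen.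

We follow compound P first. C1 and H4 of compound P trade places: C1 is on the side of O5 in the first minimum, H4 in the second minimum. At the saddle point C2-N4 of compound P comes to 1.45 Å; it is 1.38 Å in the first minimum and 1.37 Å in the second minimum. N4-C1 of compound P turns as well on the way.

Now we walk through compound Q on the same board. C10 and H11 of compound Q trade places: C10 is on the side of O7 in the first minimum, H11 in the second minimum. C9-N11 of compound Q reads 1.43 Å at the saddle point, against 1.35 Å in the first minimum and 1.36 Å in the second minimum. The group joined through C10-N11 of compound Q turns as well, and the group joined through C9-C8 of compound Q turns as well. OrbMol v2 was built to copy ωB97M-V in def2-TZVPD.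

With both motions drawn, we turn to the energies. The measure is gas-phase electronic energy, from the first minimum. The board gives a 13.8 kcal/mol barrier for compound P and a 21.5 kcal/mol barrier for compound Q. Each barrier comes from one starting conformer only. The end of compound P lies at 0.4 kcal/mol against the start, which counts as level, and counted from the start, the final form of compound Q is 5.1 kcal/mol higher. One way over the top was found in each molecule, and others may exist. Now we set the two barriers side by side. From compound P to compound Q the barrier goes up by 7.7 kcal/mol.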